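`C[C@@H](C#N)[C@H:1]([OH:3])[CH3:5]`

The ring to keep in mind has four atoms at the saddle point, C1, O3, H3 and C5, and it belongs to this step: `C[C@@H](C#N)[C@H:1]([OH:3])[CH3:5]>>[CH4:5].C[C@@H](C#N)[CH:1]=[O:3]`. The bonds that change in this step: a carbon-hydrogen bond forms, a carbon-carbon bond breaks, a hydrogen-oxygen bond breaks and a carbon-oxygen single bond becomes a double bond; the members of its class, steps that start from one molecule, drawn from two public data sets and recomputed here, share this pattern. In the steps of one class the same bonds change and the same ones share an atom; the members have at most 10 non-hydrogen atoms.

Now the drawing itself. The reactant, `[CH3:5][C@@H:1]([OH:3])[C@@H](C)C#N`, is a secondary alcohol with a cyano group on the next carbon. The alcohol carbon is C1: it bears O3, one hydrogen, the methyl carbon C5 and that neighbouring carbon, which holds a hydrogen, a methyl group and the cyano group. O3 is the hydroxyl oxygen, with H3 as its one hydrogen, and C5 carries three hydrogens. Worth remembering: C1 and its neighbour are both stereocentres as drawn. In this step, C5-H3 forms, joining the methyl carbon to the hydroxyl hydrogen. O3-H3 breaks, C5-C1 breaks, and C1-O3 rises to a double bond. The new species are methane, `[CH4:5]`, in which C5 bears four hydrogens, the former H3 among them, and the aldehyde `C[C@@H](C#N)[CH:1]=[O:3]`, in which C1 has three neighbours: O3, now a carbonyl oxygen, one hydrogen, and the carbon with the methyl and cyano groups.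

Both barriers count from the minimum at the reactant end of the path, at B3LYP-D3(BJ)/def2-SVP, with geometries and harmonic frequencies of that level, as an ideal gas at 298.15 K and 1 atm; in this class one molecule passes through the saddle point. To the electronic barrier are added the changes in zero-point energy and thermal enthalpy and the entropy term, which is minus the temperature times the change in entropy. This step's barrier is 86.7 kcal/mol in electronic energy and 80.8 kcal/mol in free energy: a correction of -5.9 kcal/mol. One molecule keeps its translation and nearly all its rotation: the entropy term alone comes to -0.5 kcal/mol. In the 191 steps counted for this class the median correction is -5.2 kcal/mol, four in five from -6.4 kcal/mol to -3.9 kcal/mol; this step's correction lies inside that range. To estimate a further step of this class, take 5.2 kcal/mol off its electronic barrier and expect to be within 1.3 kcal/mol, as for at least four in five counted steps. Checked on this step itself: 81.5 kcal/mol from the rule, 80.8 kcal/mol from the calculation, a distance of 0.7 kcal/mol, inside the margin.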